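`CO[C@H:2]([CH:1]=[CH2:9])[O:4][C:6](C(F)(F)F)=[NH:3]`

A methoxy group on C2 and a trifluoromethyl group on C6 mark the step `CO[C@H:2]([CH:1]=[CH2:9])[O:4][C:6](C(F)(F)F)=[NH:3]>>CO/[CH:2]=[CH:1]/[CH2:9][NH:3][C:6](C(F)(F)F)=[O:4]`. C2 also carries O4 and the alkene carbon C1, whose partner C9 is a methylene end. C6 also carries O4 and the doubly bonded nitrogen N3. The step drawn here, read from left to right, is a [3,3]-sigmatropic rearrangement of an allylic imidate to an amide (the Overman type). In the same step N3-C9 forms and O4-C2 breaks, while C6-O4 rises to a double bond, C2-C1 rises to a double bond, N3-C6 drops to a single bond and C1-C9 drops to a single bond. At the transition state the reacting atoms form a ring of six atoms, a chair.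

The forecaster reasoned that the methoxy oxygen would stabilise positive character developing at C2. That should loosen the breaking bond early and lower the barrier relative to an unsubstituted allylic imidate. The forecaster judged that the trifluoromethyl group would make the nitrogen a weak donor. Without solvent that polarization should earn little, so the barrier should not fall dramatically. One would expect a barrier somewhat below that of simple allylic imidates. For the energy of the whole step, the forecaster argued that trading a carbon-nitrogen double bond and a carbon-oxygen single bond for a carbon-oxygen double bond and a carbon-nitrogen single bond should pay strongly. The product alkene should gain further from conjugation with the methoxy oxygen, and the step should run strongly downhill.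

The setting, unless another is named: electronic energy, ωB97M-V/def2-TZVP//B3LYP-D3(BJ)/def2-SVP, the gas phase, with a barrier measured from the reactant at its lowest located minimum. The climb to the saddle point comes to a barrier of 28.9 kcal/mol at ωB97M-V/def2-TZVP//B3LYP-D3(BJ)/def2-SVP in the gas phase, in electronic energy, above the reactant at its lowest located minimum. The blind forecast of 23.0 kcal/mol for the barrier in electronic energy above the reactant at its lowest located minimum at ωB97M-V/def2-TZVP//B3LYP-D3(BJ)/def2-SVP in the gas phase lies 5.9 kcal/mol under the calculated value.

The same structures can be taken to other levels of theory. On the geometries optimised at B3LYP-D3(BJ)/def2-SVP, the saddle point's and those of the minima on both sides, the barrier in electronic energy above the reactant at its lowest located minimum in the gas phase comes to 23.7 kcal/mol at B3LYP-D3(BJ)/def2-SVP, 22.9 kcal/mol at B3LYP-D3(BJ)/6-31G(d), 26.0 kcal/mol at PBE0-D3(BJ)/def2-TZVP, 28.4 kcal/mol at ωB97X-D/def2-TZVP and 28.9 kcal/mol at ωB97M-V/def2-TZVP. Each value can then be set against the level of the geometries. The first comparison stays with the same functional and changes the basis set. From B3LYP-D3(BJ)/def2-SVP to B3LYP-D3(BJ)/6-31G(d)//B3LYP-D3(BJ)/def2-SVP the barrier, counted from the reactant at its lowest located minimum, moves by 0.8 kcal/mol: the two values count as about the same; both barriers are in electronic energy in the gas phase. The second changes functional and basis set. From B3LYP-D3(BJ)/def2-SVP to PBE0-D3(BJ)/def2-TZVP//B3LYP-D3(BJ)/def2-SVP the barrier, counted from the reactant at its lowest located minimum, rises by 2.3 kcal/mol; both barriers are in electronic energy in the gas phase. The third changes both as well. From B3LYP-D3(BJ)/def2-SVP to ωB97X-D/def2-TZVP//B3LYP-D3(BJ)/def2-SVP the barrier, counted from the reactant at its lowest located minimum, rises by 4.7 kcal/mol; both barriers are in electronic energy in the gas phase.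

The step ends at the amide `CO/C=C/CNC(=O)C(F)(F)F`. The path shows a reaction energy of -12.5 kcal/mol at ωB97M-V/def2-TZVP//B3LYP-D3(BJ)/def2-SVP in the gas phase, in electronic energy, between the minima at the two ends of the path. It also shows a reaction energy of -16.4 kcal/mol at B3LYP-D3(BJ)/def2-SVP in the gas phase, in electronic energy, between the minima at the two ends of the path. The step carries a reaction energy of -16.0 kcal/mol at ωB97M-V/def2-TZVP//B3LYP-D3(BJ)/def2-SVP in the gas phase, in electronic energy, between the reactant and the product, each at its lowest located minimum. The blind forecast of -19.0 kcal/mol for the reaction energy in electronic energy between the reactant and the product, each at its lowest located minimum at ωB97M-V/def2-TZVP//B3LYP-D3(BJ)/def2-SVP in the gas phase lies 3.0 kcal/mol under the calculated value.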